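A: Two bonds change in `c1(Cn2nnc(CNC(c3cn4ccc[n:4]c4n3)=O)c2)ccccc1F.c1cc(F)ccc1[CH2:5][Br:1]>>n1(Cc2c(cccc2)F)nnc(CNC(c2cn3c(n2)[n+:4]([CH2:5]c2ccc(F)cc2)ccc3)=O)c1.[Br-:1]`: N4-C5 forms and C5-Br1 breaks.

B: What do the structures show at those atoms?

A: N4 is a ring nitrogen of the substrate, and C5 is the methylene carbon between the fluorophenyl ring and Br1. In the product N4 bears a formal positive charge and Br1 stands alone as bromide. In kind, the step is an SN2 attack on an alkyl halide by a pyridine-type ring nitrogen.

B: How high is the saddle point above the reactants, and which number deserves the name barrier? What kind of energy, and counted from where?

A: To fix terms, the scale is gas-phase electronic energy, from the isolated molecules, unless said otherwise. The source of the structures and energies is a neural network potential, OrbMol v2. The calculation gives the step a 24.0 kcal/mol barrier above the separated molecules, in electronic energy. The path was followed from a single starting conformer.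

B: That is the bare electronic energy. What does free energy make of it?

A: Low modes are treated after Grimme: each vibration's entropy lies between that of a harmonic oscillator and that of a free rotor, the softer the vibration the closer to the rotor, while zero-point energy and enthalpy stay harmonic. Free energy (298 K and 1 atm, Grimme's treatment of low modes) instead of electronic energy lifts the barrier measured from the isolated molecules by 16.0 kcal/mol. In the free-energy count the step carries a 40.0 kcal/mol barrier above the separated molecules, in free energy.

B: Two partners can also be counted from the pair they form. How high is the saddle point from there?

A: That count brings a 41.3 kcal/mol barrier above the partners' complex, in electronic energy. From the partners' complex the electronic barrier is 17.3 kcal/mol higher than from the separated molecules.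

B: And in free energy?

A: The same count gives a 41.1 kcal/mol barrier above the complex of both partners, in free energy. The potential was trained to match ωB97M-V in def2-TZVPD.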